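Groups first, reading off `COc1ccccc1[SiH2:5][CH2:3]/[CH:2]=[CH:7]/C>>COc1ccccc1[SiH2:5][C@@H:7](C)[CH:2]=[CH2:3]`. Si5 carries two hydrogens and an aryl ring, and that ring has a methoxy group on the carbon next to the one bonded to Si5. C3 is a methylene carbon bonded to Si5 and to C2. C2 is an alkene carbon with one hydrogen, double-bonded to C7. C7 carries one hydrogen and a methyl group, and the double bond is drawn trans, with C3 and that methyl on opposite sides. So the reactant `C/C=C/C[SiH2]c1ccccc1OC` is an allyl silane with a methyl group at the other end of its three-carbon chain.

Now the product, `[CH2:3]=[CH:2][C@H:7](C)[SiH2:5]c1ccccc1OC`. Si5 is bonded to C7, and C3 is the terminal methylene carbon of a vinyl group. The aryl ring, the methoxy group and both hydrogens on Si5 are untouched from one side of the arrow to the other. The methyl group also stays on C7. Nothing leaves and nothing comes in, so this is an isomerisation within one molecule: silicon goes from one end of the allyl chain to the other.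

Bookkeeping for the step. Si5-C7 forms. Si5-C3 breaks. C3-C2 rises to a double bond. C2-C7 drops to a single bond. So the double bond has shifted by one position along the chain. Neither side has a formal charge. One more thing from the drawing: in the product C7 bears four different groups (silicon, methyl, vinyl, hydrogen), so it is a stereocentre, drawn as one enantiomer.

Next question: how high is the saddle point between these two structures?

Energies are electronic, at B3LYP-D3(BJ)/def2-SVP; the barrier is counted from the minimum at the reactant end of the path; each number in a solvent rests on single points at the gas-phase geometries and is set against the gas phase; 0.5 kcal/mol or less counts as about the same. The calculation gives a barrier of 50.7 kcal/mol in the gas phase for this step. The conductor-like model lowers the barrier by 0.6 kcal/mol in acetonitrile and lowers it by 0.3 kcal/mol in toluene: the second counts as about the same as in the gas phase. SMD lowers the barrier by 0.4 kcal/mol in acetonitrile and raises it by 0.2 kcal/mol in toluene: both count as about the same as in the gas phase. Which of the two continuum models is used, the conductor-like one or SMD, moves the barrier by no more than 0.5 kcal/mol for either solvent. The charges are IAO charges. The labelled atoms are Si5, the silicon bearing the aryl ring, and C3, C2 and C7 of the allyl chain; at them Si5-C7 forms, Si5-C3 breaks, C3-C2 rises to a double bond and C2-C7 drops to a single bond. At the transition state the labelled atoms bear 0.18 e more charge, signs aside, than at the reactant end of the path. Take 100 steps computed alike whose labelled atoms bear over 0.10 e more charge, signs aside, at the transition state: acetonitrile in the conductor-like model lowers the barrier in 62 of them, leaves it about the same in 21 and raises it in 17; this step is among the 62 with the lower barrier; in SMD acetonitrile leaves this step's barrier about the same.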